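Drawn with labels on the reacting atoms, the reaction of the methyl member is `C/[N+:7]([CH2-:5])=[CH:1]/[C:3](C)=O.C/[CH:8]=[CH:4]/C>>C[N:7]1[CH2:5][C@H:4](C)[C@@H:8](C)[C@H:1]1[C:3](C)=O`. N7 is the middle atom of the dipole: it carries a methyl group and stands between the methylene end C5 and C1, and C1 carries an acetyl group through C3. In the alkene, C8 and C4 each bear a methyl group. Two bonds form, C1-C8 and C5-C4, and C8-C4 and C1-N7 each drop to a single bond. The trifluoromethyl member starts from the same dipole and the alkene `C/[CH:8]=[CH:4]/C(F)(F)F`. Its one change is the group on C4, a trifluoromethyl group in place of a methyl group. The changed group sits directly on an atom that forms a new bond, C5-C4, while the neighbouring atom C8 keeps its methyl group and forms C1-C8. What does this one replacement do to the barrier? At the transition state, how far has each new bond come, and what charge sits on C4? Where does the step end?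

The level is ωB97M-V/def2-TZVP//B3LYP-D3(BJ)/def2-SVP in the gas phase, the energies are given in electronic energy and a barrier is counted from the separated molecules, unless something else is named. In the calculation, from the methyl member to the trifluoromethyl member the barrier in electronic energy above the separated molecules at ωB97M-V/def2-TZVP//B3LYP-D3(BJ)/def2-SVP in the gas phase goes down by 5.6 kcal/mol, from 8.9 kcal/mol to 3.3 kcal/mol.

Each transition state can now be read bond by bond. Charges are IAO charges and bond orders are Wiberg bond orders in the IAO basis, at B3LYP-D3(BJ)/def2-SVP. The change sits on C4, and the bond to ask about is C5-C4. How much of its change in bond order has it made? The share of its change in bond order that C5-C4 has made at the transition state of the trifluoromethyl member, 37%, is smaller than that at the transition state of the methyl member, 43%. Within the methyl member, the other new bond stands beside it: C5-C4 is further along than C1-C8 at the transition state of the methyl member. Then comes C1-C8 across the pair, along with the charges on the remaining reacting carbons. The two members are about the same in the share of its change in bond order that C1-C8 has made, the charge on C1, the charge on C5 and the charge on C8, all at the transition state. What charge does C4, the atom carrying the change, hold in each transition state? The charge on C4 at the transition state of the methyl member, -0.14 e, is more positive than that at the transition state of the trifluoromethyl member, -0.23 e. As for the position on the path, the transition state is early in both members.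

Where does the step end? The products, `C[C:3](=O)[C@@H:1]1[C@H:8](C)[C@@H:4](C)[CH2:5][N:7]1C` and `C[C:3](=O)[C@H:1]1[C@@H:8](C)[C@H:4](C(F)(F)F)[CH2:5][N:7]1C`, each hold a new ring through N7, C5, C4, C8 and C1, with the acetyl group on C1. For the step as a whole, the reaction energy in electronic energy between the separate, relaxed molecules of the two sides at ωB97M-V/def2-TZVP//B3LYP-D3(BJ)/def2-SVP in the gas phase for the methyl member, -55.7 kcal/mol, is higher than that for the trifluoromethyl member, -57.2 kcal/mol. Back to the barrier: the barrier in electronic energy above the separated molecules at B3LYP-D3(BJ)/def2-SVP in the gas phase for the trifluoromethyl member, -2.4 kcal/mol, is lower than that for the methyl member, 3.5 kcal/mol.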